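On the azide side of `FC(F)(F)c1ccc([N:4]=[N+:5]=[N-:7])cc1.C1CC1[CH:1]=[CH2:6]>>FC(F)(F)c1ccc([N:4]2[N:5]=[N:7][CH2:6][C@@H:1]2C2CC2)cc1`, a benzene ring is bonded directly to N4 and bears a trifluoromethyl group at the ring carbon opposite that attachment; on the alkene side, a cyclopropyl group is bonded to C1, and C6 is a methylene end. As drawn, from left to right, this step is a 1,3-dipolar cycloaddition of an azide to an alkene. The azide is a chain of three nitrogens, N4, N5 and N7. In it, N5 bears a formal positive charge, N7 bears a formal negative charge, and double bonds join N4 to N5 and N5 to N7. The alkene consists of a three-membered carbon ring attached to a carbon-carbon double bond: C1 bears one hydrogen and the cyclopropyl group, C6 bears two hydrogens, and the double bond joins C1 to C6. The product is one neutral molecule built around a five-membered ring of N4, N5, N7, C6 and C1. Two bonds are new. N4-C1 forms between the nitrogen bearing the aryl group and the carbon bearing the cyclopropyl group, and N7-C6 forms between the terminal nitrogen and the methylene carbon. N4-N5 drops to a single bond, and C1-C6 drops to a single bond; no pair of atoms loses its connection. The product carries no formal charges, and a double bond joins N5 and N7. N4 now has three single bonds, to the aryl group, N5 and C1. C1 is a stereocentre, drawn with a defined configuration and bonded to hydrogen, the cyclopropyl group, N4 and C6.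

Reaction energies are differences between the separate, relaxed molecules of the two sides; both levels are run on one set of geometries, from B3LYP-D3(BJ)/def2-SVP; all energies are electronic energies in the gas phase. At M06-2X/def2-TZVP this step's reaction energy is -29.3 kcal/mol; at ωB97M-V/def2-TZVP it is -32.4 kcal/mol; the shift is -3.1 kcal/mol. In this class, with 636 steps counted, shifts run from -4.0 kcal/mol to -2.8 kcal/mol in eight cases of ten, with a median of -3.4 kcal/mol; this step is among those counted and lies inside that span. For a further step of this class, the class's rule gives that step's reaction energy at ωB97M-V/def2-TZVP as the one at M06-2X/def2-TZVP less 3.4 kcal/mol, give or take 0.6 kcal/mol, that span's farthest reach from its median; such a margin covers the move from one level to the other and says nothing of the error left at the second. On this step: -29.3 kcal/mol less 3.4 kcal/mol gives -32.7 kcal/mol; at ωB97M-V/def2-TZVP the calculation gives -32.4 kcal/mol; the two values lie 0.3 kcal/mol apart, inside the margin.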